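The reactant `C[CH:3]1[O:5][O:2][CH:6]=[CH:7]1` is a ring of five atoms that holds a peroxide link between O5 and O2 and one carbon-carbon double bond between C6 and C7. C3 carries a methyl group and is bonded to O5 on one side and to C7 on the other. C6 is bonded to O2. In the product `C/[CH:3]=[CH:7]/[CH:6]=[O+:2]\[O-:5]` the ring is open: O2 bears a formal positive charge, O5 a formal negative charge, and the methyl group now stands on an alkene carbon.

Read from the drawings, four bonds are involved. C3-O5 breaks. C3-C7 rises to a double bond, C6-C7 drops to a single bond, and C6-O2 rises to a double bond. The oxygen-oxygen link stays in place on both sides of the arrow, and the reacting atoms form a ring of five atoms at the transition state.

What would one expect from these structures alone? The forecaster reasoned that the electrons of the cleaved bond would be passed round the ring and not left as radical centres. It reasoned that such a cyclic shift of electrons should run in one continuous motion, with no intermediate. The forecaster argued that opening a closed ring to a charge-separated chain should cost energy, and that the conjugation in the product and the methyl group on C3 would soften this cost only in part. The forecaster concluded that the transition state should look like the open chain, with the cleaving bond already stretched. The forecaster reasoned that the barrier would have to exceed the reaction energy, with the loss of a carbon-oxygen single bond only partly made good at the top.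

Two conventions are needed to follow the path. For energies, unless something else is named, an energy here is an electronic energy at B3LYP-D3(BJ)/def2-SVP in the gas phase, and a barrier is counted from the minimum at the reactant end of the path. For the state of a bond, by bond order is meant the Wiberg bond order in the IAO basis.

The bond to watch at the reactant end is the one between the methyl-bearing carbon and the peroxide oxygen: at 1% of the stretch of the path in which the bonds change the electronic energy at B3LYP-D3(BJ)/def2-SVP in the gas phase is 10.7 kcal/mol above the minimum at the reactant end of the path, with C3-O5 at 1.56 Å (bond order 0.89).

The next thing to look at is the same bond at the top of the profile. There, at 58% of that stretch the energy is 36.8 kcal/mol, with C3-O5 at 2.20 Å (bond order 0.40). The calculation gives a barrier of 36.8 kcal/mol in electronic energy above the minimum at the reactant end of the path at B3LYP-D3(BJ)/def2-SVP in the gas phase. On the same geometries the second method gives a barrier of 42.6 kcal/mol in electronic energy above the minimum at the reactant end of the path at ωB97M-V/def2-TZVP//B3LYP-D3(BJ)/def2-SVP in the gas phase.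

On the height of the climb, the blind forecast of 35.0 kcal/mol for the barrier in electronic energy above the minimum at the reactant end of the path at B3LYP-D3(BJ)/def2-SVP in the gas phase came out 1.8 kcal/mol too low, which counts as a hit. On the place of the saddle point, the blind forecast that the transition state would be late holds: judged by how far the bond changes have come, the transition state is late. On the course of the path, the forecast that the path would run in one stage holds: the path has a single stage.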